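`Br[C:5]([CH:2]=[CH2:7])=[CH2:8].Fc1cccc([CH:9]=[O:6])c1`

The ring in which the bonds change has six atoms at the saddle point, C7, C2, C5, C8, O6 and C9, and the transition state is endo; the reaction as drawn is `Br[C:5]([CH:2]=[CH2:7])=[CH2:8].Fc1cccc([CH:9]=[O:6])c1>>Fc1cccc([C@H:9]2[CH2:7][CH:2]=[C:5](Br)[CH2:8][O:6]2)c1`. C7 and C8 are the two ends of the carbon chain that carries the bromine on C5, and C9 and O6 are the carbon and oxygen of the aldehyde group. Two bonds form: C7-C9 and C8-O6. C2-C5 rises to a double bond, while C7-C2, C5-C8 and C9-O6 each drop to a single bond. The product is a six-membered ring that contains O6, with the bromine still on C5 and the fluorophenyl group on C9. The step drawn here, read from left to right, is a hetero-Diels-Alder reaction of a diene with a heterodienophile.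

The saddle point and the minima on both sides were optimised at B3LYP-D3(BJ)/def2-SVP in the gas phase, and every other level here is a single point on those geometries. How high is the barrier, and how far does that number differ from level to level? Unless something else is named, barriers are counted from the separated molecules and given in electronic energy, in the gas phase, at B3LYP-D3(BJ)/def2-SVP. The optimised structures give a barrier of 20.6 kcal/mol above the separated molecules, in electronic energy at B3LYP-D3(BJ)/def2-SVP in the gas phase. The first single point gives a barrier of 30.2 kcal/mol above the separated molecules, in electronic energy at B3LYP/def2-SVP//B3LYP-D3(BJ)/def2-SVP in the gas phase. A change of basis set brings a barrier of 24.4 kcal/mol above the separated molecules, in electronic energy at B3LYP-D3(BJ)/def2-TZVP//B3LYP-D3(BJ)/def2-SVP in the gas phase. Another single point yields a barrier of 18.5 kcal/mol above the separated molecules, in electronic energy at PBE0-D3(BJ)/def2-SVP//B3LYP-D3(BJ)/def2-SVP in the gas phase. Next comes a barrier of 23.8 kcal/mol above the separated molecules, in electronic energy at ωB97X-D/def2-SVP//B3LYP-D3(BJ)/def2-SVP in the gas phase. The final single point carries a barrier of 26.0 kcal/mol above the separated molecules, in electronic energy at ωB97M-V/def2-TZVP//B3LYP-D3(BJ)/def2-SVP in the gas phase.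

What separates the two sides of the step in energy? The optimised minima give a -23.9 kcal/mol reaction energy between the separate, relaxed molecules of the two sides, in electronic energy at B3LYP-D3(BJ)/def2-SVP in the gas phase. The first single point gives a -17.8 kcal/mol reaction energy between the separate, relaxed molecules of the two sides, in electronic energy at B3LYP/def2-SVP//B3LYP-D3(BJ)/def2-SVP in the gas phase. The change of basis set brings a -17.5 kcal/mol reaction energy between the separate, relaxed molecules of the two sides, in electronic energy at B3LYP-D3(BJ)/def2-TZVP//B3LYP-D3(BJ)/def2-SVP in the gas phase. Another single point yields a -32.9 kcal/mol reaction energy between the separate, relaxed molecules of the two sides, in electronic energy at PBE0-D3(BJ)/def2-SVP//B3LYP-D3(BJ)/def2-SVP in the gas phase. Next comes a -30.3 kcal/mol reaction energy between the separate, relaxed molecules of the two sides, in electronic energy at ωB97X-D/def2-SVP//B3LYP-D3(BJ)/def2-SVP in the gas phase. The final single point carries a -25.7 kcal/mol reaction energy between the separate, relaxed molecules of the two sides, in electronic energy at ωB97M-V/def2-TZVP//B3LYP-D3(BJ)/def2-SVP in the gas phase.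

How large is each shift against the level of the geometry? For the dispersion term, at B3LYP-D3(BJ)/def2-SVP, in electronic energy, the D3(BJ) dispersion term lowers the barrier, counted from the separated molecules, by 9.6 kcal/mol. For the change of basis set, with B3LYP-D3(BJ)/def2-SVP as the reference, B3LYP-D3(BJ)/def2-TZVP//B3LYP-D3(BJ)/def2-SVP gives a barrier, counted from the separated molecules, that is 3.8 kcal/mol higher, in electronic energy in the gas phase. For the next single point, with B3LYP-D3(BJ)/def2-SVP as the reference, PBE0-D3(BJ)/def2-SVP//B3LYP-D3(BJ)/def2-SVP gives a barrier, counted from the separated molecules, that is 2.1 kcal/mol lower, in electronic energy in the gas phase. For the one that comes then, with B3LYP-D3(BJ)/def2-SVP as the reference, ωB97X-D/def2-SVP//B3LYP-D3(BJ)/def2-SVP gives a barrier, counted from the separated molecules, that is 3.2 kcal/mol higher, in electronic energy in the gas phase. For the final single point, with B3LYP-D3(BJ)/def2-SVP as the reference, ωB97M-V/def2-TZVP//B3LYP-D3(BJ)/def2-SVP gives a barrier, counted from the separated molecules, that is 5.4 kcal/mol higher, in electronic energy in the gas phase.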